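`C/[C:2]([CH3:5])=[CH:8]/[CH:4]=[N:6]/c1ccccc1F>>C[C:2](=[CH2:5])/[CH:8]=[CH:4]\[NH:6]c1ccccc1F`

`C/[C:2]([CH3:5])=[CH:8]/[CH:4]=[N:6]/C1CC1>>C[C:2](=[CH2:5])/[CH:8]=[CH:4]\[NH:6]C1CC1`

Read from left to right, both reactions drawn here are of one class: each is a [1,5] sigmatropic shift of hydrogen from a methyl group, cis to the imine carbon and facing the lone pair of nitrogen, to the nitrogen of a 1-azadiene, giving a dienamine.

What stays the same in the 2-fluorophenyl member and the cyclopropyl member is the chain of five heavy atoms C5, C2, C8, C4 and N6, with H5 on its carbon end. Each reactant has a double bond between C2 and C8 and another between C4 and N6, and the single bond C8-C4 joins the two. C2 carries two methyl groups: an unlabelled one and C5, which holds H5. In both reactions the H5-N6 bond forms and the H5-C5 bond breaks. C5-C2 rises to a double bond, as does C8-C4, while C2-C8 and C4-N6 each drop to a single bond. The one changed group sits on N6, the atom at which the new bond to H5 forms. The 2-fluorophenyl member has there a benzene ring with fluorine on the carbon next to the one bound to N6, and the cyclopropyl member has a cyclopropyl group. The benzene ring has six atoms and the cyclopropyl ring three. Each product is a dienamine: C2 bears the unlabelled methyl group and the methylene C5, a double bond joins C8 and C4, and N6 carries the former H5 beside the changed group.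

A gap is called only where it is larger than 1.0 kcal/mol; the two barriers have one kind of zero: the reactant at its lowest located minimum; the level B3LYP-D3(BJ)/def2-SVP and the gas phase hold for every barrier here; both kinds of energy are asked on one set of geometries, optimised at B3LYP-D3(BJ)/def2-SVP, with the harmonic frequencies from there; zero-point-corrected means that the zero-point energy of the harmonic vibrations is added to the electronic energy.

The barriers in electronic energy are 26.0 kcal/mol for the 2-fluorophenyl member and 28.6 kcal/mol for the cyclopropyl member: the two lie 2.6 kcal/mol apart, and the 2-fluorophenyl member has the lower barrier.

For the 2-fluorophenyl member the barrier in the zero-point-corrected energy is 23.2 kcal/mol, for the cyclopropyl member it is 25.9 kcal/mol: the two lie 2.7 kcal/mol apart, and the 2-fluorophenyl member has the lower barrier.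

The barriers move by -2.8 kcal/mol for the 2-fluorophenyl member and by -2.7 kcal/mol for the cyclopropyl member between electronic energy and the zero-point-corrected energy; the gap, the cyclopropyl member's barrier less the 2-fluorophenyl member's, goes from +2.6 kcal/mol to +2.7 kcal/mol: a move of 0.1 kcal/mol.

Over 59 counted pairs, made of 47 reactions of this class, 2.8 kcal/mol is the median size of a barrier's move and 0.1 kcal/mol that of a gap's; eight of ten gaps move by 0.2 kcal/mol or less; 44 of the pairs have a gap that is called in electronic energy: in the zero-point-corrected energy the order is kept in 43 of these, turned round in none and too close to call in 1; this pair is one of those counted.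

Should a further pair of this class come up, take the gap in electronic energy as the estimate of the gap in the zero-point-corrected energy, usually to within 0.2 kcal/mol; a barrier by itself moves by 2.8 kcal/mol in the median, at least twice as far as a gap (0.1 kcal/mol); these numbers are on the change of the kind of energy alone, not on how true the harmonic treatment is.

Here the gap moves by 0.1 kcal/mol and so lies within the 0.2 kcal/mol that eight of ten keep; the pair's order holds: the 2-fluorophenyl member has the lower barrier in electronic energy and in the zero-point-corrected energy.

How often such an estimate holds was counted on some computed cases of the class; for further cases it may hold less often.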